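What changes in this allylic sulfoxide, how high is its barrier, and what do I allow for on a next step of the same kind?

Good question, and we start with what sits on the reacting atoms in the reaction as drawn: `COC(OC)/[CH:5]=[CH:4]/[CH2:7][S@:3](C)=[O:9]>>COC(OC)[C@@H:5]([CH:4]=[CH2:7])[O:9][S:3]C`. As drawn, from left to right, this step is a [2,3]-sigmatropic rearrangement of an allylic sulfoxide or selenoxide (the Mislow-Evans type).

On the left, S3 bears a methyl group and O9, and it is a stereocentre as drawn. S3 is also attached to the methylene carbon C7, which is joined to C4. C4 and C5 each bear one hydrogen and share the double bond, drawn with C7 and the acetal carbon on opposite sides. That acetal carbon stands on C5. It bears a hydrogen and two methoxy groups, and it carries no label: none of its bonds changes. The reactant has no ring. Its labelled atoms make up a chain of five, O9, S3, C7, C4 and C5, and the two ends of that chain are the atoms that become bonded.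

Now read across the arrow. The C5-O9 bond forms and the C7-S3 bond breaks, so one bond forms and one breaks. The C4-C7 bond rises to a double bond, while C5-C4 drops to a single bond. S3-O9 drops to a single bond as well. In the calculation, these five reacting atoms form a ring at the saddle point. In the product, C5 is the stereocentre, carrying O9, C4, the acetal carbon and a hydrogen. C7 is now a methylene end, and S3 is bonded to its methyl group and O9 alone.

Gas phase, electronic energies, barriers from the reactant at its lowest located minimum; the geometries come from B3LYP-D3(BJ)/def2-SVP. From B3LYP-D3(BJ)/def2-SVP to B3LYP-D3(BJ)/def2-TZVP this step's barrier goes from 13.5 kcal/mol to 19.9 kcal/mol: by +6.4 kcal/mol. For that change the class's median is +5.9 kcal/mol over 99 steps computed alike; eight of ten lie between +2.4 kcal/mol and +7.2 kcal/mol; this step lies inside that span. What to allow for on a next step of this class computed alike: 3.5 kcal/mol around the barrier at B3LYP-D3(BJ)/def2-SVP with the class's median added, as in eight of ten or more of these steps. For this step too the sum came within the allowance: 19.4 kcal/mol, 0.5 kcal/mol from its barrier at B3LYP-D3(BJ)/def2-TZVP; taken as it is, the barrier at B3LYP-D3(BJ)/def2-SVP misses that at B3LYP-D3(BJ)/def2-TZVP by 6.4 kcal/mol; this step is itself among the 99 steps counted.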